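In `[CH2:1]=[CH:9][CH2:2][O:11][c:7]1[cH:3][cH:10][cH:4]c(C2CC2)c1` the ring carbon C7 carries the ether oxygen O11, and O11 carries an allyl chain that runs C2, C9, C1, with the terminal methylene group at C1. C3 is a ring carbon next to C7 and bears a hydrogen. The cyclopropyl group sits on the ring carbon next to C4, outside the labelled atoms.

Which bonds must change to reach `[CH2:2]=[CH:9][CH2:1][C@H:3]1[CH:10]=[CH:4]C(C2CC2)=C[C:7]1=[O:11]`? C3-C1 forms and O11-C2 breaks. C7-O11 rises to a double bond, and C2-C9 rises to a double bond, while C9-C1 drops to a single bond. The allyl chain thus ends up turned round, held to the ring through C1, and C3 becomes a carbon with four single bonds.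

What shape does the saddle point have? Six of the eight labelled atoms form a ring there, in a boat arrangement, and a changing bond, C10-C4, lies outside that ring.

How is the energy counted? Throughout, the level is B3LYP-D3(BJ)/def2-SVP in the gas phase and the energies are given in electronic energy, unless something else is named; a barrier is counted from the reactant at its lowest located minimum. The saddle point and the minima on both sides were optimised at this level, and every other level is a single point on those structures.

What does the step to each other level do to the barrier? For the first M06-2X level, going from B3LYP-D3(BJ)/def2-SVP to M06-2X/6-311+G(d,p)//B3LYP-D3(BJ)/def2-SVP, in electronic energy in the gas phase, raises the barrier, counted from the reactant at its lowest located minimum, by 6.9 kcal/mol. With the other basis set, going from B3LYP-D3(BJ)/def2-SVP to M06-2X/def2-TZVP//B3LYP-D3(BJ)/def2-SVP, in electronic energy in the gas phase, raises the barrier, counted from the reactant at its lowest located minimum, by 8.5 kcal/mol. Next, going from B3LYP-D3(BJ)/def2-SVP to PBE0-D3(BJ)/def2-TZVP//B3LYP-D3(BJ)/def2-SVP, in electronic energy in the gas phase, raises the barrier, counted from the reactant at its lowest located minimum, by 1.9 kcal/mol. Finally, going from B3LYP-D3(BJ)/def2-SVP to ωB97X-D/6-311+G(d,p)//B3LYP-D3(BJ)/def2-SVP, in electronic energy in the gas phase, raises the barrier, counted from the reactant at its lowest located minimum, by 5.0 kcal/mol.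

How high is the barrier itself at each level? According to the calculation, the barrier in electronic energy above the reactant at its lowest located minimum in the gas phase, always with the saddle point and the minima on both sides as optimised at B3LYP-D3(BJ)/def2-SVP, comes to 37.8 kcal/mol at B3LYP-D3(BJ)/def2-SVP, 44.7 kcal/mol at M06-2X/6-311+G(d,p), 46.4 kcal/mol at M06-2X/def2-TZVP, 39.7 kcal/mol at PBE0-D3(BJ)/def2-TZVP and 42.8 kcal/mol at ωB97X-D/6-311+G(d,p).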